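Exam question: for the step `[H]/N=[C:5](/C)[C:9](=C)[C:4](C)=[O:7]>>[H]/N=[C:5](/C)[O:7][C:4](C)=[C:9]=C`, which bonds change between the labelled atoms, and what does its barrier come to? C5-O7 has to be made and C9-C5 has to be broken. What changes in this step is this: a carbon-oxygen bond forms, a carbon-carbon bond breaks, a carbon-carbon single bond becomes a double bond and a carbon-oxygen double bond becomes a single bond; the class of this step holds steps that start from one molecule, taken from two public data sets and computed anew, that share one pattern of such changes with it. Membership goes by the changing bonds and by which of them share an atom, not by what else the molecule bears; the largest member has 10 non-hydrogen atoms. The reactant `[H]/N=[C:5](/C)[C:9](=C)[C:4](C)=[O:7]` is an open chain with no ring. Its central carbon C9 carries a terminal methylene group through a double bond and is singly bonded to two further carbons, C5 and C4. C5 is the carbon of an imine: it bears a methyl group and a double bond to a nitrogen that carries one hydrogen. C4 is the carbon of a ketone: it bears a methyl group and the double bond to O7. At the saddle point the reacting atoms C5, C9, C4 and O7 form a ring of four atoms. In the same step C4-C9 rises to a double bond and C4-O7 drops to a single bond. The product `[H]/N=[C:5](/C)[O:7][C:4](C)=[C:9]=C` has two new features: an oxygen bridge, with O7 joining C5 and C4, and an allene, in which C9 bears double bonds to C4 and to the methylene carbon. C5 now bears O7, its methyl group and its double bond to nitrogen, and C4 bears O7, its methyl group and the double bond to C9. In this class one molecule passes through the saddle point; its barriers here are measured from the minimum at the reactant end of the path, at B3LYP-D3(BJ)/def2-SVP, on that level's own geometries and harmonic frequencies, the gas ideal at 1 atm, 298.15 K. To the electronic barrier are added the changes in zero-point energy and thermal enthalpy and the entropy term, which is minus the temperature times the change in entropy. This step's barrier is 68.2 kcal/mol in electronic energy and 65.6 kcal/mol in free energy: a correction of -2.6 kcal/mol. 244 of this class's steps give a median correction of -1.8 kcal/mol; their middle four fifths span -3.2 kcal/mol to -0.4 kcal/mol; the step told here lies inside that range. With only the electronic barrier of a further step in hand: take off 1.8 kcal/mol, keep 1.4 kcal/mol as margin; at least four of five counted steps lay inside. Here: 66.4 kcal/mol with the median correction, 65.6 kcal/mol by the calculation: 0.8 kcal/mol apart, inside the margin.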